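What is the barrier of this shift, given that one saddle point can be quoted as several numbers?

Begin with the drawing: `Clc1ccc(C[S:4][O:7][CH2:1][C:2]#[CH:3])cc1>>Clc1ccc(C[S@:4]([CH:3]=[C:2]=[CH2:1])=[O:7])cc1`. On the left, S4 carries a para-chlorobenzyl group and is joined to O7. O7 is joined to C1, a methylene carbon, and C1 stands on C2, the inner carbon of a terminal alkyne that ends in C3. On the right, S4 keeps its benzyl group and O7, and it now carries C3, the end of an allene made of C3, C2 and C1. The bond C3-S4 forms and C1-O7 breaks. C2-C1 rises to a double bond. O7-S4 rises to a double bond. C3-C2 drops to a double bond. At the transition state the reacting atoms form a ring of five atoms.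

As drawn, from left to right, this step is a [2,3]-sigmatropic rearrangement of a propargylic sulfenate to an allenyl sulfoxide.

The forecaster reasoned that the sulfur lone pair was well placed to reach C3. It judged the carbon-oxygen bond of the sulfenate to be weak. The forecaster concluded that both should ease the climb. The forecaster argued that the weak sulfur-oxygen bond should become a strong one in the sulfoxide. It reasoned that this gain should outweigh the cost of making an allene from an alkyne.

Now the word itself needs a fixed meaning. Barriers are counted from the reactant at its lowest located minimum; unless something else is named they are given in electronic energy, in the gas phase, at ωB97M-V/def2-TZVP//B3LYP-D3(BJ)/def2-SVP.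

The calculation finds a 23.1 kcal/mol barrier in electronic energy above the reactant at its lowest located minimum at ωB97M-V/def2-TZVP//B3LYP-D3(BJ)/def2-SVP in the gas phase.

The blind forecast of 16.0 kcal/mol for the barrier in electronic energy above the reactant at its lowest located minimum at ωB97M-V/def2-TZVP//B3LYP-D3(BJ)/def2-SVP in the gas phase came out 7.1 kcal/mol too low.

Now hold the structures still and change only the method. Keeping the structures of the saddle point and of the minima on both sides as B3LYP-D3(BJ)/def2-SVP gave them, the barrier in electronic energy above the reactant at its lowest located minimum in the gas phase is 21.2 kcal/mol at B3LYP-D3(BJ)/def2-SVP, 26.6 kcal/mol at M06-2X/6-311+G(d,p), 21.9 kcal/mol at PBE0-D3(BJ)/def2-SVP, 27.3 kcal/mol at ωB97X-D/def2-SVP and 23.1 kcal/mol at ωB97M-V/def2-TZVP.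

Take the shifts one at a time. For the first of them, set against B3LYP-D3(BJ)/def2-SVP, M06-2X/6-311+G(d,p)//B3LYP-D3(BJ)/def2-SVP raises the barrier, counted from the reactant at its lowest located minimum, by 5.4 kcal/mol, both in electronic energy in the gas phase. Then comes the second: set against B3LYP-D3(BJ)/def2-SVP, PBE0-D3(BJ)/def2-SVP//B3LYP-D3(BJ)/def2-SVP moves the barrier, counted from the reactant at its lowest located minimum, by 0.7 kcal/mol, which counts as about the same, both in electronic energy in the gas phase. The third reads the same saddle point once again, and set against B3LYP-D3(BJ)/def2-SVP, ωB97X-D/def2-SVP//B3LYP-D3(BJ)/def2-SVP raises the barrier, counted from the reactant at its lowest located minimum, by 6.1 kcal/mol, both in electronic energy in the gas phase.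

The medium comes last. Acetonitrile has two continuum models here: going from the gas phase to a conductor-like polarizable continuum model of acetonitrile at B3LYP-D3(BJ)/def2-SVP, in electronic energy, moves the barrier, counted from the reactant at its lowest located minimum, by 0.1 kcal/mol, which counts as about the same, and going from the gas phase to the SMD (solvation model based on density) continuum model of acetonitrile at B3LYP-D3(BJ)/def2-SVP, in electronic energy, moves the barrier, counted from the reactant at its lowest located minimum, by 0.1 kcal/mol, which counts as about the same. Toluene has two as well: going from the gas phase to a conductor-like polarizable continuum model of toluene at B3LYP-D3(BJ)/def2-SVP, in electronic energy, moves the barrier, counted from the reactant at its lowest located minimum, by 0.1 kcal/mol, which counts as about the same, and going from the gas phase to the SMD (solvation model based on density) continuum model of toluene at B3LYP-D3(BJ)/def2-SVP, in electronic energy, moves the barrier, counted from the reactant at its lowest located minimum, by 0.1 kcal/mol, which counts as about the same.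

That leaves the place where the step leads.

The step has a reaction energy of -4.9 kcal/mol in electronic energy between the minima at the two ends of the path at ωB97M-V/def2-TZVP//B3LYP-D3(BJ)/def2-SVP in the gas phase.

The path shows a reaction energy of 1.8 kcal/mol in electronic energy between the minima at the two ends of the path at B3LYP-D3(BJ)/def2-SVP in the gas phase.

The calculation adds a reaction energy of -5.1 kcal/mol in electronic energy between the separate, relaxed molecules of the two sides at ωB97M-V/def2-TZVP//B3LYP-D3(BJ)/def2-SVP in the gas phase.

The blind forecast of -20.0 kcal/mol for the reaction energy in electronic energy between the separate, relaxed molecules of the two sides at ωB97M-V/def2-TZVP//B3LYP-D3(BJ)/def2-SVP in the gas phase came out 14.9 kcal/mol too low.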